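`COc1cccc([C:9]#[N+:7][N-:8]/[C:2](OC)=[N:6]/C)c1`

If you replace the 3-methoxyphenyl group on C9 by a 2-furyl group, what becomes of the barrier in this step, `COc1cccc([C:9]#[N+:7][N-:8]/[C:2](OC)=[N:6]/C)c1>>COc1cccc(-[c:9]2[n:6](C)[c:2](OC)[n:8][n:7]2)c1`?

Read the drawing with me, atom by atom. C9 carries the varied group and a triple bond to N7. N7 bears the formal plus charge and N8 the formal minus charge. N8 is joined to C2, C2 carries a methoxy group and a double bond to N6, and N6 carries a methyl group. What must happen? C9-N6 forms, and that is the one new bond as drawn. The product is a five-membered ring with three nitrogens and two carbons.

Where does the change sit? Directly on C9, an atom that gains a bond in this step. The 2-furyl member starts from `C/N=C(/[N-][N+]#Cc1ccco1)OC`, and the rest of the chain is the same. You now have questions to carry along. How high is the barrier in each member? How long is the new bond at each saddle point? What charge sits on its two end atoms there? And where does each step end?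

Take the barrier to begin with. Unless something else is named, an energy here is an electronic energy at ωB97M-V/def2-TZVP on geometries from B3LYP-D3(BJ)/def2-SVP in the gas phase and a barrier is counted from the minimum at the reactant end of the path. Over to the pair: from the 3-methoxyphenyl member to the 2-furyl member the barrier in electronic energy above the minimum at the reactant end of the path at ωB97M-V/def2-TZVP//B3LYP-D3(BJ)/def2-SVP in the gas phase goes down by 1.1 kcal/mol, from 4.6 kcal/mol to 3.5 kcal/mol.

Now look at the two transition states. Charges are IAO charges and bond orders are Wiberg bond orders in the IAO basis, at B3LYP-D3(BJ)/def2-SVP. On their position along the path, the transition state is early in both members.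

The bond to ask about is C9-N6, the only one drawn as forming. How long is it in each member? C9-N6 at the transition state of the 2-furyl member, 2.49 Å, is longer than that bond at the transition state of the 3-methoxyphenyl member, 2.44 Å.

Then the atom that carries the change. What charge does C9 hold at the saddle point? The charge on C9 at the transition state of the 3-methoxyphenyl member, 0.17 e, is more positive than that at the transition state of the 2-furyl member, 0.07 e.

And the nitrogen at the other end of the new bond? The charge on N6 at the transition state of the 3-methoxyphenyl member, -0.40 e, is more negative than that at the transition state of the 2-furyl member, -0.37 e.

Where does the step end, once the ring is closed? The reaction energy in electronic energy between the minima at the two ends of the path at ωB97M-V/def2-TZVP//B3LYP-D3(BJ)/def2-SVP in the gas phase for the 3-methoxyphenyl member, -57.3 kcal/mol, is higher than that for the 2-furyl member, -59.0 kcal/mol.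

One more pair of barriers remains, from the method that produced the geometries. The 3-methoxyphenyl member has a 5.6 kcal/mol barrier in electronic energy above the minimum at the reactant end of the path at B3LYP-D3(BJ)/def2-SVP in the gas phase for the 3-methoxyphenyl member. The 2-furyl member comes to a 4.7 kcal/mol barrier in electronic energy above the minimum at the reactant end of the path at B3LYP-D3(BJ)/def2-SVP in the gas phase for the 2-furyl member.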